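A: The forecaster saw the drawn structures, the bonds that change, the level, the medium and what was asked. It saw no number of the calculation. The step on its desk was this one: `C[Si:1](C)(C)[CH2:3][C:5](c1cc(F)cc(F)c1)=[O:7]>>C[Si:1](C)(C)[O:7][C:5](c1cc(F)cc(F)c1)=[CH2:3]`.

B: What kind of step is that?

A: As drawn, from left to right, this step is a 1,3-shift of a silyl group from carbon to oxygen.

B: Walk me through the atoms as drawn.

A: On the left, Si1 carries three methyl groups and sits on C3, a methylene carbon. C3 is joined to the carbonyl carbon C5, and O7 is the carbonyl oxygen. C5 also bears a phenyl ring with fluorines at both positions meta to it. On the right, Si1 sits on O7 and C3 is a methylene end. Si1-C3 breaks and Si1-O7 forms. C3-C5 gains double-bond character and C5-O7 drops to a single bond.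

B: What did the forecaster make of the saddle point from that?

A: The forecaster pictured Si1 bridging C3 and O7 as a roughly five-coordinate silicon. It expected the migration to demand angular distortion, and it thought silicon would take up the extra coordination readily.

B: And the ring fluorines? What were they supposed to do to the height?

A: The forecaster reasoned that they would act mainly inductively. They would make the carbonyl oxygen a poorer donor toward silicon, and they should also stabilise the negative charge on the carbon-carbon-oxygen fragment. The forecaster concluded that these effects would roughly cancel, so the barrier should lie close to that of a simple aryl silyl ketone.

B: What about the two bonds to silicon?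

A: Si1-C3 should be stretched but unbroken at the saddle point. Si1-O7 should be on its way to forming and still longer than in the product.

B: And the place of the saddle point along the path?

A: The forecaster argued that the forming bond would keep pace with the breaking bond and that the exothermicity would be moderate, so the transition state should sit near the middle of the path.

B: Now the calculation, beginning with the bond that has to break. Where does Si1-C3 start out?

A: The computed path opens with an Si1-C3 distance of 1.92 Å at the reactant end of the path. The optimised structure then shows an Si1-C3 distance of 2.30 Å at the transition state. The forecast of 2.30 Å for Si1-C3 is exactly the calculated value and counts as a hit.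

B: And the bond to oxygen?

A: The computed path closes with an Si1-O7 distance of 1.70 Å at the product end of the path. Next comes an Si1-O7 distance of 1.99 Å at the transition state. The forecast of 1.95 Å for Si1-O7 is 0.04 Å shorter than the calculated value and counts as a hit.

B: How far have the two bonds come at that structure?

A: Charges are IAO charges and bond orders are Wiberg bond orders in the IAO basis, at B3LYP-D3(BJ)/def2-SVP. The optimised structure carries a bond order of 0.39 for Si1-O7 at the transition state and a bond order of 0.36 for Si1-C3. Si1-O7 has made 52% of its change in bond order, and Si1-C3 has made 56% of its change in bond order. On average the two forming and breaking bonds stand at 54% of their change in bond order. The blind forecast that the transition state would be central holds: the saddle point is central.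

B: What happens around C5 at that point?

A: There the optimised structure has a bond order of 1.37 for C3-C5 at the transition state and a bond order of 1.34 for C5-O7.

B: That leaves the energies. How do the two ends of the path compare, and how high is the pass between them?

A: The level is ωB97M-V/def2-TZVP//B3LYP-D3(BJ)/def2-SVP in the gas phase and the energies are given in electronic energy, unless something else is named; a barrier is counted from the minimum at the reactant end of the path. Between the two ends stands a reaction energy in electronic energy between the minima at the two ends of the path at ωB97M-V/def2-TZVP//B3LYP-D3(BJ)/def2-SVP in the gas phase that comes to -9.7 kcal/mol. Keeping the structures of the saddle point and of the minima on both sides as B3LYP-D3(BJ)/def2-SVP gave them, the barrier in electronic energy above the minimum at the reactant end of the path in the gas phase is 34.2 kcal/mol at B3LYP-D3(BJ)/def2-SVP, 34.1 kcal/mol at M06-2X/6-311+G(d,p), 33.2 kcal/mol at PBE0-D3(BJ)/def2-SVP, 31.1 kcal/mol at PBE0-D3(BJ)/def2-TZVP and 30.5 kcal/mol at ωB97M-V/def2-TZVP. The blind forecast of 31.0 kcal/mol for the barrier in electronic energy above the minimum at the reactant end of the path at ωB97M-V/def2-TZVP//B3LYP-D3(BJ)/def2-SVP in the gas phase lies 0.5 kcal/mol over the calculated value and counts as a hit.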